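`C[CH:4]([C:3](=O)O)[NH:5][NH2:6]`

Two bonds have to break and one has to form. C4-C3 breaks, which frees the carboxyl carbon C3 from the carbon C4 that also carries the methyl group and N5. N6-H6 breaks at the terminal nitrogen of the hydrazine unit. C3-H6 forms, and the hydrogen ends on the departing carboxyl carbon. The whole step reads `C[CH:4]([C:3](=O)O)[NH:5][NH2:6]>>[H]/[N:6]=[NH+:5]/[CH-:4]C.O=[CH:3]O`. The reactant `C[CH:4]([NH:5][NH2:6])[C:3](=O)O` is one neutral molecule; the products are two, `[H]/[N:6]=[NH+:5]/[CH-:4]C`, drawn with a positive charge on N5 and a negative charge on C4, and `O=CO`.

What has to be known about the saddle point before any energy is quoted? Its shape comes next: the reacting atoms C3, C4, N5, N6 and H6 form a ring of five atoms there.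

What does an energy mean in what comes next? One convention is needed: barriers are counted from the minimum at the reactant end of the path; unless something else is named they are given in electronic energy, in the gas phase, at B3LYP-D3(BJ)/def2-SVP.

How high is the climb at the level that found the geometries? The calculation gives a barrier in electronic energy above the minimum at the reactant end of the path at B3LYP-D3(BJ)/def2-SVP in the gas phase that comes to 55.4 kcal/mol. And where does the path end? On the product side the calculation gives a 34.4 kcal/mol reaction energy in electronic energy between the minima at the two ends of the path at B3LYP-D3(BJ)/def2-SVP in the gas phase.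

A sceptic now asks how much of that number belongs to the level. The structures of the saddle point and of the two minima stay as they are throughout. What does the dispersion term do? With the term removed, the calculation gives a barrier in electronic energy above the minimum at the reactant end of the path at B3LYP/def2-SVP//B3LYP-D3(BJ)/def2-SVP in the gas phase that comes to 55.8 kcal/mol. The calculation finds that at B3LYP-D3(BJ)/def2-SVP, in electronic energy, the D3(BJ) dispersion term moves the barrier, counted from the minimum at the reactant end of the path, by 0.3 kcal/mol, which counts as about the same. The end of the path then comes out as a 33.4 kcal/mol reaction energy in electronic energy between the minima at the two ends of the path at B3LYP/def2-SVP//B3LYP-D3(BJ)/def2-SVP in the gas phase.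

What does the next level in the series give? The calculation returns a barrier in electronic energy above the minimum at the reactant end of the path at M06-2X/def2-TZVP//B3LYP-D3(BJ)/def2-SVP in the gas phase that comes to 62.9 kcal/mol. According to the calculation, set against B3LYP-D3(BJ)/def2-SVP, M06-2X/def2-TZVP//B3LYP-D3(BJ)/def2-SVP raises the barrier, counted from the minimum at the reactant end of the path, by 7.4 kcal/mol, both in electronic energy in the gas phase. For the two ends of the path the calculation gives a 39.2 kcal/mol reaction energy in electronic energy between the minima at the two ends of the path at M06-2X/def2-TZVP//B3LYP-D3(BJ)/def2-SVP in the gas phase.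

One level remains to be asked. Here the calculation gives a barrier in electronic energy above the minimum at the reactant end of the path at ωB97M-V/def2-TZVP//B3LYP-D3(BJ)/def2-SVP in the gas phase that comes to 62.7 kcal/mol, and for the ends of the path a 40.4 kcal/mol reaction energy in electronic energy between the minima at the two ends of the path at ωB97M-V/def2-TZVP//B3LYP-D3(BJ)/def2-SVP in the gas phase. As the calculation has it, set against B3LYP-D3(BJ)/def2-SVP, ωB97M-V/def2-TZVP//B3LYP-D3(BJ)/def2-SVP raises the barrier, counted from the minimum at the reactant end of the path, by 7.3 kcal/mol, both in electronic energy in the gas phase.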